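The methoxy member: `CO[C:6]1=[CH:9][CH:4]=[CH:3][C@@H:7]1[SiH3:5]>>CO[C@@:6]1([SiH3:5])[CH:9]=[CH:4][CH:3]=[CH:7]1`

The trimethylsilyl member: `C[Si](C)(C)[C:6]1=[CH:9][CH:4]=[CH:3][C@@H:7]1[SiH3:5]>>C[Si](C)(C)[C@@:6]1([SiH3:5])[CH:9]=[CH:4][CH:3]=[CH:7]1`

Each of the two reactions drawn here, read from left to right, is a [1,5]-sigmatropic shift of a silyl group around a cyclopentadiene ring.

Same in the methoxy member and the trimethylsilyl member: the ring skeleton and the silyl group that shifts. Each reactant is a cyclopentadiene, a five-membered carbon ring with two double bonds. The silyl group, Si5, sits on C7, the one saturated ring carbon, which also carries a hydrogen. Going round the ring from C7, the atoms are C3, C4, C9 and C6, and C6 is bonded back to C7. As drawn, the double bonds are C6-C9 and C4-C3. Si5-C6 forms and Si5-C7 breaks, which places the silyl group on the ring neighbour of its starting carbon. In the same step C6-C9 drops to a single bond, C9-C4 rises to a double bond, C4-C3 drops to a single bond and C7-C3 rises to a double bond. The one change between the two is the group on C6. The methoxy member has a methoxy group there, bound through oxygen; the trimethylsilyl member has a trimethylsilyl group, bound through silicon. That group stands directly on an atom that gains a bond, the carbon receiving Si5. Each product is again a cyclopentadiene, with C6 as the saturated ring carbon, bearing the silyl group and the varied group.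

Two barriers that lie 1.0 kcal/mol or less apart count as too close to call; a barrier means, for both members, the height above the reactant at its lowest located minimum; both media are asked on one set of geometries, optimised in the gas phase; the kind of energy and the level stay the same throughout: electronic energy, at B3LYP-D3(BJ)/def2-SVP.

For the methoxy member the barrier in the gas phase is 20.9 kcal/mol, for the trimethylsilyl member it is 12.5 kcal/mol; the gap is 8.4 kcal/mol, and the lower barrier is the trimethylsilyl member's.

The barriers in a conductor-like polarizable continuum model of acetonitrile are 20.9 kcal/mol for the methoxy member and 12.4 kcal/mol for the trimethylsilyl member: the two lie 8.5 kcal/mol apart, and the trimethylsilyl member has the lower barrier.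

From the gas phase to the conductor-like model of acetonitrile the methoxy member's barrier moves by 0.0 kcal/mol and the trimethylsilyl member's by -0.1 kcal/mol; the gap between the two, counted as the trimethylsilyl member's barrier less the methoxy member's, changes from -8.4 kcal/mol to -8.5 kcal/mol, by 0.1 kcal/mol.

With 132 pairs of 107 reactions of this class counted, 0.1 kcal/mol is the median size of a barrier's move and 0.2 kcal/mol that of a gap's; eight of ten gaps move by 0.5 kcal/mol or less; among the 98 pairs with a called gap in the gas phase the order is the same in the conductor-like model of acetonitrile for 95, the other way round for none and too close to call for 3; this pair is one of those counted.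

With a further pair of the class in view, carry the gap over from the gas phase to the conductor-like model of acetonitrile unchanged and allow 0.5 kcal/mol, which covers eight cases of ten; a single barrier moves no further here than a gap: 0.1 kcal/mol in the median against 0.2 kcal/mol; these numbers leave aside how near the continuum model comes to the truth.

The gap of this pair moves by 0.1 kcal/mol, which lies within the 0.5 kcal/mol of eight in ten; the trimethylsilyl member has the lower barrier in the gas phase and in the conductor-like model of acetonitrile alike: the order holds.

How often such an estimate holds was counted on some computed cases of the class; for further cases it may hold less often.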